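In the drawing `C[C:7](=O)[O:1]/[CH:6]=[N:3]/c1cc(F)cc(F)c1>>C[C:7](=O)[N:3](c1cc(F)cc(F)c1)[CH:6]=[O:1]`, C7 is the carbonyl carbon of an acetyl group with its methyl group, and N3 bears an aryl ring with two fluorine atoms, each meta to the ring carbon bonded to N3. C6 bears one hydrogen atom on both sides.

The step drawn here, read from left to right, is a Mumm rearrangement.

The left-hand molecule is an open-chain isoimide: O1 links the acetyl group to C6, and C6 is double-bonded to N3. The four atoms C7, O1, C6 and N3 form a chain in that sequence, with C7 and N3 at its two ends. The right-hand molecule is an isomer of it, an open-chain imide, in which N3 bears three carbon substituents: the aryl ring, the acetyl carbon C7 and the formyl carbon C6. The new bond is N3-C7, which joins the two ends of the chain, and the bond that is gone is O1-C7. C7 passes from O1 to N3. C6-O1 rises to a double bond, and O1 becomes the formyl oxygen. C6-N3 drops to a single bond.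

The energies are electronic, in the gas phase; one set of geometries, optimised at B3LYP-D3(BJ)/def2-SVP, serves both levels; reaction energies are differences between the reactant and the product, each at its lowest located minimum. For this step the calculation gives a reaction energy of -13.3 kcal/mol at B3LYP/def2-SVP and of -15.2 kcal/mol at B3LYP-D3(BJ)/def2-SVP; the shift is -1.9 kcal/mol. Among the 147 steps counted for this class, the same change of level shifts the reaction energy by -2.5 kcal/mol in the median, by -3.3 kcal/mol to -1.1 kcal/mol in eight of ten; among those counted, this step lies inside that span. For a further step of this class, its reaction energy at B3LYP/def2-SVP less 2.5 kcal/mol stands for the one at B3LYP-D3(BJ)/def2-SVP, give or take 1.4 kcal/mol, that span's farthest reach from its median; it is the shift's spread that the margin measures: how near either level comes to the true value is another matter. Worked on this step, -13.3 kcal/mol less 2.5 kcal/mol makes -15.8 kcal/mol, where B3LYP-D3(BJ)/def2-SVP gives -15.2 kcal/mol; 0.6 kcal/mol apart, inside the margin.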